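`N#CC[N:6]=[N+:1]=[N-:7].CC(C)C[CH:9]=[CH2:3]>>CC(C)C[C@@H:9]1[N:7]=[N:1][N:6](CC#N)[CH2:3]1`

Of the three nitrogen atoms of the azide group, does the charge of the central one change most toward the negative on the way to the transition state?

As drawn, an azide with a cyanomethyl group on one end nitrogen meets a terminal alkene that bears an isobutyl group, and a ring of five atoms closes. Two bonds form: N6-C3 and N7-C9. The azide is `N#CC[N:6]=[N+:1]=[N-:7]`, the alkene `CC(C)C[CH:9]=[CH2:3]` and the ring product `CC(C)C[C@@H:9]1[N:7]=[N:1][N:6](CC#N)[CH2:3]1`. For the azide and the alkene, the reactant end of the path is one complex in which the two partners lie side by side.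

The IAO charges on the labelled atoms, at B3LYP-D3(BJ)/def2-SVP, in e, each at the reactant end of the path, at the transition state and at the product end: N6 -0.28, -0.22, -0.12; N1 0.34, 0.18, -0.03; N7 -0.15, -0.14, -0.17; C3 -0.31, -0.25, -0.18; C9 -0.12, -0.12, -0.03. N1 is the central nitrogen of the azide group, drawn with a formal positive charge between N6 and N7; the largest shift toward negative charge among the labelled atoms on the way to the transition state is N1's: 0.16 e. The larger part of the shift in charge on the labelled atoms takes place after the transition state.

Once more in the order reactant end of the path, transition state, product end, the bonds that change have these Wiberg orders (IAO basis, at B3LYP-D3(BJ)/def2-SVP): N6-C3 0.00, 0.32, 0.97; N7-C9 0.00, 0.34, 0.97; N6-N1 1.51, 1.38, 1.11; C3-C9 1.96, 1.57, 0.99; N1-N7 2.34, 2.14, 1.85. The synchronicity at the transition state is 0.97: it is counted only over the bonds that form or break (N6-C3 and N7-C9), not over those that only change their order, and 1 would mean that all of them have gone through the same share of their change in bond order. N7 is the azide's free end nitrogen and C9 the alkene carbon next to the isobutyl group, while N6 holds the cyanomethyl group and C3 is the methylene end of the alkene; in the mode that belongs to the single imaginary frequency of 389i cm-1 at the transition state, N7-C9 and N6-C3 share the stretching of the two forming bonds about evenly: 52% and 48%. Both nitrogen-nitrogen bonds of the azide group end at N1, which joins neither alkene carbon in the drawing. Added up over the changing bonds that end at one atom, the Wiberg orders at the reactant end of the path, at the transition state and at the product end come to: N1 (N6-N1 and N1-N7): 3.85, 3.52, 2.96, at the transition state neither lowest nor highest by as much as 0.10.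

For the closure of the ring at N6-C3 and N7-C9 the calculation gives a barrier of 17.7 kcal/mol in electronic energy above the separated molecules at ωB97M-V/def2-TZVP//B3LYP-D3(BJ)/def2-SVP in the gas phase.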